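`[Rh+2:2]<-1<-2<-3<-4([O:5]C(C(C)(C)C)=[O:3])(<-[c]5(C)[c-]1([c]4(C)[c]3([c]25C)C)C)<-[n:6]1cc(-c2nn[nH]n2)c(O)nc1-c1c(ccc([cH:4]1)OC)OCCC`

The groups next to the metal come first: the pyrimidine nitrogen N6 holds the substrate on Rh2, and the attached aryl ring, with a methoxy group beside C4 and a propoxy group on the far side of the ring junction, lies against the metal, as the step shows: `[Rh+2:2]<-1<-2<-3<-4([O:5]C(C(C)(C)C)=[O:3])(<-[c]5(C)[c-]1([c]4(C)[c]3([c]25C)C)C)<-[n:6]1cc(-c2nn[nH]n2)c(O)nc1-c1c(ccc([cH:4]1)OC)OCCC>>[Rh+2:2]<-1<-2<-3<-45(<-[c-]6([c]4([c]1([c]2([c]63C)C)C)C)C)(<-[n:6]1cc(c(nc1-c1c(OCCC)ccc([c:4]15)OC)O)-c1n[nH]nn1)<-[O:5]=C([OH:3])C(C)(C)C`. In the starting complex Rh2 holds pentamethylcyclopentadienyl and pivalate. The drawing leaves it out, but at the start C4 is in contact with Rh2. By the drawing, Rh2-C4 and H4-O3 form, and C4-H4 breaks. The change drawn is a metalation of an aromatic carbon by rhodium, with the proton passed to a bound carboxylate. The complex is a singly charged cation, treated without a counterion. Both geometries and energies rest on OrbMol v2, a neural network potential.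

The forecast, made from the kind of step, the drawing and a short note on the start, with no number before it, took the metal as a cationic, electron-poor centre and the free pivalate oxygen O3 as a strong internal base. The forecaster reasoned that the contact between C4 and Rh2 had already paid much of the cost of approach, which left mainly the transfer of H4 to O3 and pointed to a modest barrier. The methoxy group was taken to acidify that hydrogen and strengthen the coming metal-aryl bond, yet also to crowd the ring on the metal, while the propoxy group opposed the planarity the metallacycle needs; together they were expected to raise the barrier slightly. The remote tetrazole and hydroxyl groups were judged to matter little. In the product, a strong metal-carbon bond was set against the lost carboxylate-metal bond, and strain in the metallacycle suggested a roughly thermoneutral, slightly uphill step. At the transition state the forecaster pictured an advanced metal-carbon contact and a stretched carbon-hydrogen bond, as in a concerted, carboxylate-assisted transfer.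

The calculation opens with the carbon that meets the metal. Rh2-C4 is 2.59 Å in the reactant form, 2.20 Å at the transition state and 2.04 Å in the product form. The guess of 2.20 Å for Rh2-C4 in the transition state met the computed value. The transferring hydrogen is next. In the reactant form C4-H4 is 1.10 Å, at the transition state 1.31 Å. The guess for C4-H4 in the transition structure, 1.35 Å, proved 0.04 Å too long. H4-O3 passes from 1.34 Å in the transition structure to 0.98 Å in the product form. The angle C4-H4-O3 is 167° at the saddle point. The ligands already on the metal complete the geometric account. In the reactant form Rh2-O5 is 2.04 Å, at the saddle point 2.10 Å, in the product form 2.17 Å. Rh2-N6 goes from 2.10 Å through 2.09 Å at the saddle point to 2.08 Å. The angle O5-Rh2-C4 is 100° at the saddle point. The angle N6-Rh2-C4 is 76° in the transition structure and 78° in the product form. In the product form, N6, Rh2 and C4 belong to one metallacycle, and pivalic acid stays on the metal through O5 while the former H4 sits on O3.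

OrbMol v2 aims to copy ωB97M-V/def2-TZVPD, and a small network trained at this level on like steps corrected the electronic energies. Zero-point energy is not part of the electronic energies, and a hydrogen moves in this step. The measure is gas-phase electronic energy, from the first minimum. The path crosses a 5.5 kcal/mol barrier. The path began from one initial conformer. The barrier is counted from the form with one free carboxylate arm, not from the chelate. For the barrier the forecast stood at 11.5 kcal/mol, 6.0 kcal/mol too high. Counted from the start, the final form is 9.6 kcal/mol lower. The product form then faces a return barrier of 15.1 kcal/mol. The guess of 2.0 kcal/mol for end minus start was 11.6 kcal/mol too high.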